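`CCC[C:2]#[N+:9][S-:8].CO[C:5](C)=[CH2:4]>>CCC[C:2]1=[N:9][S:8][C@@:5](C)(OC)[CH2:4]1`

`CCC[C:2]#[N+:9][S-:8].C[C:5](C)=[CH2:4]>>CCC[C:2]1=[N:9][S:8][C:5](C)(C)[CH2:4]1`

The pair shown is made of two reactions of a single class: from left to right as drawn, a 1,3-dipolar cycloaddition of a nitrile sulfide to an alkene each time.

One group is changed between the two reactions: C5 of the alkene carries a methoxy group in the methoxy member and a methyl group in the methyl member. The left-hand side of each reaction holds two molecules. One is the nitrile sulfide, the same in both members, with its propyl group on C2 and the atoms C2, N9 and S8 in a chain; N9 bears a formal positive charge and S8 a formal negative charge. The other is the alkene, in which C5 is double-bonded to the methylene end C4. The right-hand side holds one molecule, a five-membered ring of C2, N9, S8, C5 and C4, which bears no formal charges. In both members, two bonds form, C2-C4 and S8-C5. C4-C5 drops to a single bond. C2-N9 is drawn triple on the left-hand side and double on the right-hand side. The changed group stands directly on C5, an atom whose bonds change, on both sides. On the left-hand side, C5 is an alkene carbon; on the right-hand side, it is a ring carbon bonded to S8 and C4.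

Which member has the lower, that is the more negative, reaction energy is said only for differences above 1.0 kcal/mol; right-hand side less left-hand side, taken between the separate, relaxed molecules of the two sides: that is either member's reaction energy; the structures of reactants and products were optimised once, at B3LYP-D3(BJ)/def2-SVP, and both levels use them; the four reaction energies are electronic energies, computed for the gas phase.

The methoxy member has a reaction energy of -30.5 kcal/mol at B3LYP/def2-SVP, the methyl member one of -33.2 kcal/mol: a difference of 2.7 kcal/mol, and the methyl member lies lower.

At B3LYP-D3(BJ)/def2-SVP the reaction energy of the methoxy member is -40.4 kcal/mol and that of the methyl member -42.9 kcal/mol, so that the methyl member lies 2.5 kcal/mol lower.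

The difference, the methyl member's reaction energy less the methoxy member's, is what a formal exchange would cost or give: the methyl member's reaction forwards together with the methoxy member's backwards.

The step from B3LYP/def2-SVP to B3LYP-D3(BJ)/def2-SVP changes the reaction energy of the methoxy member by -9.9 kcal/mol and that of the methyl member by -9.7 kcal/mol; the difference reads -2.7 kcal/mol at B3LYP/def2-SVP and -2.5 kcal/mol at B3LYP-D3(BJ)/def2-SVP and so changes by 0.2 kcal/mol.

The count for this class covers 1,131 pairs built from 621 reactions: by size, reaction energies shift by 10.1 kcal/mol in the median and differences change by 0.9 kcal/mol; eight in ten differences change by no more than 1.9 kcal/mol; of 879 pairs with a lower member at B3LYP/def2-SVP, that member is still the lower at B3LYP-D3(BJ)/def2-SVP in 792, the other one in 6, and the call is too close in 81; this pair is part of that count.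

For a pair of the class that was not counted, take the difference as it stands at B3LYP/def2-SVP and use that value at B3LYP-D3(BJ)/def2-SVP: eight pairs out of ten stay within 1.9 kcal/mol; of the 879 ranked pairs the ranking survives in 792; for a single reaction energy the median shift is 10.1 kcal/mol, two times the difference's 0.9 kcal/mol or more; whether either level is right in itself, these counts do not say.

This pair: a change of 0.2 kcal/mol in the difference, within the 1.9 kcal/mol that covers eight pairs in ten; the methyl member stays the lower member, at B3LYP/def2-SVP and at B3LYP-D3(BJ)/def2-SVP.

How often such an estimate holds was counted on some computed cases of the class; for further cases it may hold less often.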